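How does propene line up with this azide when the two add, and what does the calculation say about the two orientations?

Let us start with the drawings, before any energy. The azide is `FC(F)(F)c1cccc([N:5]=[N+:6]=[N-:9])c1`. Its chain of three nitrogens runs N5, N6, N9. N5 carries the aromatic ring, which has a trifluoromethyl group in the meta position. N6 in the middle bears the formal plus charge, and N9 at the end bears the formal minus charge and has no substituent at all. The alkene is `C[CH:8]=[CH2:3]`. C8 carries the methyl group and C3 is the bare methylene end.

Now look at what has to happen. Each end of the nitrogen chain must bond to one alkene carbon, and that closes a ring of five atoms. There are two ways to pair the ends. The substituted carbon at terminal nitrogen path is `FC(F)(F)c1cccc([N:5]=[N+:6]=[N-:9])c1.C[CH:8]=[CH2:3]>>C[C@H:8]1[N:9]=[N:6][N:5](c2cccc(C(F)(F)F)c2)[CH2:3]1`, where N5-C3 and N9-C8 form. The substituted carbon at substituted nitrogen path is `FC(F)(F)c1cccc([N:5]=[N+:6]=[N-:9])c1.C[CH:8]=[CH2:3]>>C[C@H:8]1[N:5](c2cccc(C(F)(F)F)c2)[N:6]=[N:9][CH2:3]1`, where N5-C8 and N9-C3 form. Compare the two products and you will see that the methyl-bearing carbon sits beside the aryl-bearing nitrogen in the second one only. On either path the alkene's double bond drops to a single bond, and so does the N5-N6 double bond.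

What would one expect from these drawings alone? The forecaster reasoned that the trifluoromethyl group would drain electron density from the azide. It expected the alkene to donate into the azide. The forecaster thought that the methyl group would push electron density toward C3 and leave C8 as the more positive end. The forecaster mistook N5 for the nitrogen best able to accept electron density, which in an azide is the terminal nitrogen, and reasoned that N9 would carry the negative charge density. C3 should then attack N9 while C8 should pair with N5. The forecaster judged that the substituted carbon at substituted nitrogen path would have the lower barrier, and it guessed a figure for the gap.

What follows is electronic energy at ωB97M-V/def2-TZVP on geometries from B3LYP-D3(BJ)/def2-SVP in the gas phase, with each barrier counted from the separated molecules, wherever nothing else is named. The blind forecast that the substituted carbon at substituted nitrogen path would have the lower barrier holds: the barrier in electronic energy above the separated molecules at ωB97M-V/def2-TZVP//B3LYP-D3(BJ)/def2-SVP in the gas phase on the substituted carbon at terminal nitrogen path, 19.7 kcal/mol, is higher than that on the substituted carbon at substituted nitrogen path, 18.5 kcal/mol. As for the size of the gap, the blind forecast of 2.0 kcal/mol for the gap by which the substituted carbon at substituted nitrogen path would lie below the other, both barriers taken in electronic energy above the separated molecules at ωB97M-V/def2-TZVP//B3LYP-D3(BJ)/def2-SVP in the gas phase, came out 0.8 kcal/mol too large, which counts as a hit.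

Next, let us walk up to each saddle point. The bond orders are of Wiberg's kind, in the IAO basis and the charges are IAO charges, at B3LYP-D3(BJ)/def2-SVP. In both paths the reacting atoms form a ring of five atoms, and the transition state is early in both paths. Take the new bonds one path at a time. N5-C3 has covered 32% of the way to its product bond order at the transition state of the substituted carbon at terminal nitrogen path, and N9-C8 has covered 37% of the way to its product bond order. Turning to the other pairing, N5-C8 has covered 30% of the way to its product bond order at the transition state of the substituted carbon at substituted nitrogen path, and N9-C3 has covered 39% of the way to its product bond order.

Now put the two paths side by side. The barrier in electronic energy above the separated molecules at ωB97M-V/def2-TZVP//B3LYP-D3(BJ)/def2-SVP in the gas phase of the substituted carbon at substituted nitrogen path lies 1.2 kcal/mol below that of the substituted carbon at terminal nitrogen path. Of the two orientations, then, the substituted carbon at substituted nitrogen path is favoured over the substituted carbon at terminal nitrogen path, of the paths computed.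

What differs between the two saddle points? Go through the reacting atoms one at a time and read the charges in pairs. At the aryl-bearing nitrogen the calculation has N5 with a charge of -0.18 e at the transition state of the substituted carbon at terminal nitrogen path and N5 with a charge of -0.20 e at the transition state of the substituted carbon at substituted nitrogen path. The methylene end shows C3 with a charge of -0.24 e at the transition state of the substituted carbon at terminal nitrogen path and C3 with a charge of -0.29 e at the transition state of the substituted carbon at substituted nitrogen path. The methyl-bearing end shows C8 with a charge of -0.12 e at the transition state of the substituted carbon at terminal nitrogen path and C8 with a charge of -0.07 e at the transition state of the substituted carbon at substituted nitrogen path. At the end of the nitrogen chain, the charge on N9 at the transition state of the substituted carbon at terminal nitrogen path, -0.15 e, and that at the transition state of the substituted carbon at substituted nitrogen path, -0.14 e, are about the same.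

Then there are the two products. Here, the reaction energy in electronic energy between the separate, relaxed molecules of the two sides at ωB97M-V/def2-TZVP//B3LYP-D3(BJ)/def2-SVP in the gas phase on the substituted carbon at terminal nitrogen path, -32.4 kcal/mol, and that on the substituted carbon at substituted nitrogen path, -32.0 kcal/mol, are about the same.

One comparison remains for you to read for yourself: the barrier in electronic energy above the separated molecules at B3LYP-D3(BJ)/def2-SVP in the gas phase on the substituted carbon at substituted nitrogen path, 12.1 kcal/mol, is lower than that on the substituted carbon at terminal nitrogen path, 13.4 kcal/mol.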